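`c1n[c:7](N2CCCC2)[n:3][n:6][cH:2]1.FC(F)(F)[C:9]#[CH:8]`

Which of the bonds C2-C9, C7-C8, C2-N6 and N3-C7 have to be made and which have to be broken in `c1n[c:7](N2CCCC2)[n:3][n:6][cH:2]1.FC(F)(F)[C:9]#[CH:8]>>FC(F)(F)[c:9]1[cH:2]cn[c:7](N2CCCC2)[cH:8]1.[N:3]#[N:6]`? The step drawn here, read from left to right, is a Diels-Alder reaction of a triazine or pyridazine with an alkyne in which dinitrogen leaves in the same kinetic step. From the saddle point the path followed at this level leads down to the aromatic ring and dinitrogen and passes the bicyclic adduct's geometry without stopping at a minimum.

C2-C9 and C7-C8 are the new bonds, each joining a ring carbon of the triazine to a carbon of the alkyne. C2-N6 and N3-C7 are lost, each of them a bond between a ring carbon and a ring nitrogen of the triazine.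

What are the two molecules on the left? The first is a six-membered ring of three nitrogen atoms and three carbon atoms. N3 and N6 are neighbours, C7 stands between N3 and the one ring nitrogen that bears no label, and C2 stands between N6 and the one ring carbon that bears no label. The second molecule is trifluoropropyne, with its triple bond between C8 and C9.

What are the two molecules on the right? One is dinitrogen, made of N3 and N6 joined by a triple bond. The other is a pyridine, a six-membered ring with a single nitrogen atom. Its ring runs through C2, C9, C8, C7, the unlabelled nitrogen and the unlabelled carbon, and C9 stands across the ring from that nitrogen.

What sits at the reacting atoms? C2 and C8 each carry a hydrogen atom. C9 carries the trifluoromethyl group. C7 carries a five-membered pyrrolidine ring, bonded through the nitrogen of that ring.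

Reaction energies are differences between the separate, relaxed molecules of the two sides; all energies are electronic energies in the gas phase; one set of geometries, optimised at B3LYP-D3(BJ)/def2-SVP, serves both levels. This step's reaction energy is -103.2 kcal/mol at M06-2X/def2-TZVP and -103.7 kcal/mol at ωB97M-V/def2-TZVP; that is a shift of -0.5 kcal/mol. Within the class, over 296 counted steps, the same change of level shifts the reaction energy by -1.4 kcal/mol in the median, by -1.8 kcal/mol to -0.9 kcal/mol in eight of ten; among those counted, this step lies over that span. As to a further step of the class, the estimate of the reaction energy at ωB97M-V/def2-TZVP is the value at M06-2X/def2-TZVP less 1.4 kcal/mol, with a margin of 0.5 kcal/mol (how far that span reaches from its median); such a margin covers the move from one level to the other and says nothing of the error left at the second. This step by the rule: -103.2 kcal/mol less 1.4 kcal/mol comes to -104.6 kcal/mol; at ωB97M-V/def2-TZVP the calculation gives -103.7 kcal/mol, a gap of 0.9 kcal/mol, outside the margin; without the median shift the two values lie 0.5 kcal/mol apart: on this step the rule widens the gap.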